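Exam question: follow the step `c1ccc([N+:5](=[CH2:2])[O-:4])cc1.FC(F)(F)C[C:7]#[CH:3]>>FC(F)(F)C[C:7]1=[CH:3][O:4][N:5](c2ccccc2)[CH2:2]1` along its path from the reactant end to the product end.

In `[CH2:2]=[N+:5]([O-:4])c1ccccc1` the nitrogen N5 carries the phenyl group, the oxygen O4 and the methylene end C2. N5 bears the formal positive charge and O4 the formal negative charge, and C2 holds two hydrogens. In `[CH:3]#[C:7]CC(F)(F)F` the terminal carbon C3 holds one hydrogen. Its partner in the triple bond, C7, holds a methylene group that leads on to the trifluoromethyl group. The drawn product `FC(F)(F)C[C:7]1=[CH:3][O:4][N:5](c2ccccc2)[CH2:2]1` has a five-membered ring made of C2, C7, C3, O4 and N5. The phenyl group stays on N5, the side chain stays on C7, the hydrogen stays on C3, and the formal charges are gone.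

As drawn, from left to right, this step is a 1,3-dipolar cycloaddition of a nitrone to an alkyne.

Two bonds form, C2-C7 and O4-C3. Thus C2 and O4, the two outer atoms of the unit C2, N5, O4, are joined to the two carbons of the triple bond. C2 pairs with C7, the carbon with the side chain, and O4 pairs with C3, the carbon with the hydrogen. C2-N5 drops to a single bond, and C7-C3 is drawn double in the ring.

Throughout, the level is B3LYP-D3(BJ)/def2-SVP in the gas phase, the energies are given in electronic energy and a barrier is counted from the complex of the two partners, unless something else is named. Further, by bond order is meant the Wiberg bond order in the IAO basis, by charge the IAO charge.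

The atoms to look at along the path are the pairs C2, C7 and O4, C3. Once 26% of the stretch of the path in which the bonds change lies behind, the electronic energy at B3LYP-D3(BJ)/def2-SVP in the gas phase has come to 12.2 kcal/mol above the complex of the two partners; C2-C7 measures 2.38 Å (bond order 0.18), O4-C3 measures 2.26 Å (0.18).

Where does the transition state lie? The transition state comes at 38% of the stretch of the path in which the bonds change.

What do the pairs C2, C7 and O4, C3 look like there? Once 38% of the stretch of the path in which the bonds change lies behind, the electronic energy at B3LYP-D3(BJ)/def2-SVP in the gas phase has come to 13.6 kcal/mol above the complex of the two partners; C2-C7 measures 2.22 Å (bond order 0.32), O4-C3 measures 2.14 Å (0.30).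

How high is this saddle point? The calculation arrives at a barrier that comes to 13.6 kcal/mol above the complex of the two partners, in electronic energy at B3LYP-D3(BJ)/def2-SVP in the gas phase. Beside it stands a barrier that comes to 17.1 kcal/mol above the complex of the two partners, in electronic energy at ωB97M-V/def2-TZVP//B3LYP-D3(BJ)/def2-SVP in the gas phase.

Is this transition state early or late? Early or late is judged here by the bond orders: on average the two forming bonds have come 29% of their way at the transition state (early under 40%, late over 60%), which makes it early; the place on the way, in per cent of the stretch, is a second measure.

Along the path the bonds change in one stage.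

Beyond the saddle point, the same two pairs of atoms are the ones to look at, now with the ring of C2, C7, C3, O4 and N5 in view. Once 98% of the stretch of the path in which the bonds change lies behind, the electronic energy at B3LYP-D3(BJ)/def2-SVP in the gas phase has come to 37.4 kcal/mol below the complex of the two partners; C2-C7 measures 1.55 Å (bond order 0.96), O4-C3 measures 1.45 Å (0.99).

The point at 98% of that stretch is not the path's end: its energy stands 9.7 kcal/mol above the minimum at the product end of the path. The calculation finds a reaction energy that comes to -47.1 kcal/mol between the minima at the two ends of the path, in electronic energy at B3LYP-D3(BJ)/def2-SVP in the gas phase.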